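Step to keep in mind: `C[C:2](=[CH2:4])[N-:6][N+:9]#[C:1]c1cccnc1>>C[C:2]1=[N:6][N:9]=[C:1](c2cccnc2)[CH2:4]1`. As drawn, from left to right, this step is a 1,5-electrocyclisation of an N-vinyl nitrile imine. On the left, C1 carries a pyridine ring, attached through the ring carbon meta to the ring nitrogen, while C2 carries a methyl group. C4 is a methylene end, tied to C2 by a carbon-carbon double bond. The reactant is a single open-chain molecule, and its reacting part is a chain of five atoms running from C4 through C2, N6 and N9 to C1. It is neutral overall but drawn with formal charges: minus on N6, plus on N9. C1 and N9 share a triple bond, which puts the pyridine ring right next to that triple bond at one end of the chain, and the methyl-bearing carbon next to the methylene end at the other. The right side is also a single molecule, drawn with no formal charges at all. It contains a new five-membered ring made of three carbons and two nitrogens. The new bond is C1-C4, and it joins the two ends of the chain. No bond is gone as drawn. C2-C4 drops to a single bond. N6-C2 rises to a double bond. C1-N9 drops to a double bond. On the product side, C4 is a ring methylene between C1 and C2.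
Each reaction energy is the difference between the reactant and the product, each at its lowest located minimum: what the product side has, less what the reactant side has; the geometries, the harmonic frequencies and the energies all come from one level, B3LYP-D3(BJ)/def2-SVP in the gas phase; the class is one in which one molecule becomes another; 298.15 K, every species an ideal gas at 1 atm. In electronic energy the reaction energy is -41.1 kcal/mol, in free energy -37.3 kcal/mol: this step's correction comes to +3.8 kcal/mol. This correction is made of +0.7 kcal/mol in zero-point energy and thermal enthalpy and +3.1 kcal/mol in the entropy term. Across all classes, over 14,077 computed steps in which one molecule becomes another (none larger than 26 non-hydrogen atoms), around a median of 0.0 kcal/mol, four in five of the corrections lie from -1.7 kcal/mol to +2.8 kcal/mol; so a step of no known class is estimated by its electronic reaction energy unchanged, with 2.8 kcal/mol as the margin. Narrowed to this class (133 counted steps) the median correction is +3.5 kcal/mol and four in five fall between +2.4 kcal/mol and +4.0 kcal/mol; this step's own correction lies inside that range. With the class known, add 3.5 kcal/mol to a further step's electronic reaction energy to get the one in free energy, with a margin of 1.1 kcal/mol, as far as that range reaches from the median; both margins are on the correction between the two kinds of energy, neither on the level's own error. Here the rule by the count of molecules leaves -41.1 kcal/mol as it stands, and the calculation gives -37.3 kcal/mol: a gap of 3.8 kcal/mol, outside that rule's margin of 2.8 kcal/mol. With the class's median instead, -41.1 kcal/mol plus 3.5 kcal/mol makes -37.6 kcal/mol, 0.3 kcal/mol away from the computed -37.3 kcal/mol, inside the class's margin of 1.1 kcal/mol; on this step the class's rule is the closer of the two. B3LYP-D3(BJ)/def2-SVP puts this step's electronic reaction energy too high: on the same geometries ωB97M-V/def2-TZVP gives -53.0 kcal/mol.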